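Start with what is drawn. In the reactant `CO[CH2:6][O:9][N:4](C)N(C)C` the methylene carbon C6 sits between two oxygens: a methoxy oxygen on one side and O9 on the other. O9 is bonded to N4, and N4 carries a methyl group and a dimethylamino group. In the product `CO[CH2:6][N+:4](C)(N(C)C)[O-:9]` the same methylene carbon is attached to N4, which now has four substituents and a formal positive charge, while O9 stays on N4 and bears the formal negative charge. Two bonds change: C6-O9 breaks and C6-N4 forms. The nitrogen-oxygen link is kept, so the methoxymethyl group simply moves from one atom to its neighbour.

What would one expect from these drawings alone? The forecaster reasoned that the step should cost energy overall, since a neutral molecule is traded for one with a pair of formal charges. It reasoned that the transition state should therefore be late. The forecaster argued that the lone pair of the methoxy oxygen could support positive charge on C6, so that the carbon-oxygen bond should let go with its electrons staying on O9. N4 was thought to be a fair nucleophile that would pick the carbon up afterwards. The forecaster thus expected C6-O9 to change before C6-N4, and it expected the path to run in two stages, cleavage and then bond making. For the height, the forecaster thought that a shift between neighbouring atoms with charge separation should be costly, and it reasoned that the methoxy group would ease the cost somewhat.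

Now to the path itself. Two conventions come before any number. On the energies: unless something else is named, an energy here is an electronic energy at B3LYP-D3(BJ)/def2-SVP in the gas phase, and a barrier is counted from the minimum at the reactant end of the path. For the bonds, the bond orders are of Wiberg's kind, in the IAO basis.

The place to look near the reactant end is the triangle of C6, O9 and N4, and how the migrating carbon stands to each of its two partners. In the calculation, at 2% of the stretch of the path in which the bonds change the electronic energy at B3LYP-D3(BJ)/def2-SVP in the gas phase is 23.9 kcal/mol above the minimum at the reactant end of the path, with C6-N4 at 2.18 Å (bond order 0.02), C6-O9 at 1.53 Å (0.89).

Where does the top of the path lie? The computed path locates it plainly: the transition state comes at 68% of the stretch of the path in which the bonds change. The climb to that point is a barrier in electronic energy above the minimum at the reactant end of the path at B3LYP-D3(BJ)/def2-SVP in the gas phase that comes to 68.6 kcal/mol. A single-point energy on the same geometries gives a barrier in electronic energy above the minimum at the reactant end of the path at ωB97M-V/def2-TZVP//B3LYP-D3(BJ)/def2-SVP in the gas phase that comes to 66.5 kcal/mol. As to the height, the blind forecast of 38.0 kcal/mol for the barrier in electronic energy above the minimum at the reactant end of the path at B3LYP-D3(BJ)/def2-SVP in the gas phase came out 30.6 kcal/mol too low.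

Regarding the position of the saddle point: the blind forecast that the transition state would be late does not hold: judged by how far the bond changes have come, the transition state is central.

The next question is how the two changing bonds stand to one another at the top and along the way. At the summit, C6-O9 is further along than C6-N4 at the transition state. The blind forecast that C6-O9 would change before C6-N4 along the path has the numbers leaning in its favour: they put C6-O9 ahead, though not by enough on every measure for a firm call. Concerning the shape of the path, the forecast that the path would run in two stages does not hold: along the path the bonds change in one stage.

What remains is the product side, where the thing to watch is again the same triangle, with the carbon now on its way to nitrogen and the oxygen left with N4 alone. Close to the end of the bond changes, at 94% of the stretch of the path in which the bonds change the electronic energy at B3LYP-D3(BJ)/def2-SVP in the gas phase is 55.6 kcal/mol above the minimum at the reactant end of the path, with C6-N4 at 1.75 Å (bond order 0.72), C6-O9 at 2.06 Å (0.07).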